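Start with what you can read off the drawing. Here is the reaction of the (methoxycarbonyl)methyl member: `CC(=O)/[CH:3]=[N+:9](/C)[O-:2].COC(=O)CC[C:4]#[CH:5]>>COC(=O)CC[C:4]1=[CH:5][O:2][N:9](C)[C@@H:3]1C(C)=O`. The nitrone `CC(=O)/[CH:3]=[N+:9](/C)[O-:2]` carries an acetyl group on C3 and a methyl group on N9, and O2 stands on N9. Its partner is the terminal alkyne `COC(=O)CC[C:4]#[CH:5]`, where C4 bears a methylene and that methylene carries the (methoxycarbonyl)methyl group. In the other member the nitrone stays and the alkyne is `c1coc(C[C:4]#[CH:5])n1`, with an oxazol-2-yl group on the same methylene. So what has changed? One group, standing one atom removed from C4. Which bonds must form? In both reactions C3-C4 forms and O2-C5 forms, so a five-membered ring closes through C3, C4, C5, O2 and N9.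

What should the change do? The forecaster reasoned that neither group was conjugated with the triple bond. It expected only a weak inductive pull on C4 from the ester group. The forecaster argued that the oxazole ring would pull somewhat harder on the alkyne. It thought that weak contacts of the ring nitrogen could pay part of that back. The forecaster concluded that the two barriers would be nearly indistinguishable, with the ester member very slightly lower.

Energies are given in electronic energy at ωB97M-V/def2-TZVP//B3LYP-D3(BJ)/def2-SVP in the gas phase and a barrier is counted from the separated molecules, unless something else is named. Now the barriers. The blind forecast that the two barriers would come out about the same does not hold: the barrier in electronic energy above the separated molecules at ωB97M-V/def2-TZVP//B3LYP-D3(BJ)/def2-SVP in the gas phase for the (methoxycarbonyl)methyl member, 10.2 kcal/mol, is higher than that for the oxazol-2-yl member, 9.0 kcal/mol. And how wide is the gap? The blind forecast of 0.5 kcal/mol for the gap between the two barriers in electronic energy above the separated molecules at ωB97M-V/def2-TZVP//B3LYP-D3(BJ)/def2-SVP in the gas phase came out 0.7 kcal/mol too small. Going from one member to the other in the calculation, the barrier in electronic energy above the separated molecules at ωB97M-V/def2-TZVP//B3LYP-D3(BJ)/def2-SVP in the gas phase of the oxazol-2-yl member lies 1.2 kcal/mol below that of the (methoxycarbonyl)methyl member.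

What do you find at the two transition states? The charges are IAO charges and the bond orders are of Wiberg's kind, in the IAO basis, at B3LYP-D3(BJ)/def2-SVP. The changed group hangs on the C4 side. The bond to ask about now is C3-C4. C3-C4 at the transition state of the (methoxycarbonyl)methyl member, 2.26 Å, is longer than that bond at the transition state of the oxazol-2-yl member, 2.22 Å. Next take both new bonds in each member: the optimised structures have C3-C4 at 2.26 Å and O2-C5 at 1.99 Å at the transition state of the (methoxycarbonyl)methyl member, and C3-C4 at 2.22 Å and O2-C5 at 2.01 Å at the transition state of the oxazol-2-yl member. The two members are about the same in the O2-C5 distance, the charge on C3, the charge on O2 and the charge on C5, all at the transition state. What sits on C4 itself? The calculation has C4 with a charge of -0.09 e at the transition state of the (methoxycarbonyl)methyl member, beside C4 with a charge of -0.07 e at the transition state of the oxazol-2-yl member.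

How evenly do the new bonds form? At the transition state of the (methoxycarbonyl)methyl member, O2-C5 and C3-C4 are about equally far along. Likewise, at the transition state of the oxazol-2-yl member, O2-C5 and C3-C4 are about equally far along. And where on the path do these saddle points stand? The transition state is early in both members.

Where does the step end? The reaction energy in electronic energy between the separate, relaxed molecules of the two sides at ωB97M-V/def2-TZVP//B3LYP-D3(BJ)/def2-SVP in the gas phase for the (methoxycarbonyl)methyl member, -51.0 kcal/mol, is higher than that for the oxazol-2-yl member, -52.7 kcal/mol. Now a second set of barriers: the barrier in electronic energy above the separated molecules at B3LYP-D3(BJ)/def2-SVP in the gas phase for the (methoxycarbonyl)methyl member, 4.8 kcal/mol, and that for the oxazol-2-yl member, 4.2 kcal/mol, are about the same.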